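`C[C:7](=O)[O:5]/[C:1](C)=[N:6]/c1ccc(Cl)cc1`

The bonds to be made and broken, N6-C7 and O5-C7, are those of the reaction `C[C:7](=O)[O:5]/[C:1](C)=[N:6]/c1ccc(Cl)cc1>>C[C:7](=O)[N:6](c1ccc(Cl)cc1)[C:1](C)=[O:5]`. As drawn, from left to right, this step is a Mumm rearrangement. The reactant is an open-chain isoimide. Its carbon C1 carries a methyl group and is double-bonded to N6 and single-bonded to O5. N6 bears a para-chlorophenyl group, and the drawing places that group and O5 on opposite sides of the C1-N6 double bond. O5 is joined to the acetyl carbon C7, which carries a methyl group and a carbonyl oxygen. C7 passes from O5 to N6: O5-C7 breaks and N6-C7 forms. C1-N6 drops to a single bond and C1-O5 rises to a double bond, and O5 becomes a carbonyl oxygen. The product is an imide, in which N6 carries the para-chlorophenyl group and two acetyl groups, one built on C1 and one on C7. Reactant and product are isomers, and neither structure has a formal charge on any atom. As its zero a barrier has the reactant at its lowest located minimum; one level serves throughout, B3LYP-D3(BJ)/def2-SVP, and the energies are electronic; the structures are the gas-phase ones throughout, and a solvent model is laid on them in single-point calculations. For this step the calculation gives a barrier of 17.0 kcal/mol in a conductor-like polarizable continuum model of acetonitrile and of 16.3 kcal/mol in the SMD (solvation model based on density) continuum model of acetonitrile; the shift with the change of model is -0.7 kcal/mol. In the class as counted, 155 steps, the median of the shifts is -0.5 kcal/mol, and -0.8 kcal/mol to -0.3 kcal/mol is the span of eight in ten; this step belongs to those counted and lies within that span. If a further step of this class is in question, the estimate of the barrier in the SMD model of acetonitrile is the value in the conductor-like model of acetonitrile less 0.5 kcal/mol, the margin being 0.3 kcal/mol (so far does the span reach from its median); the margin is on the shift alone, not on how true either model is; more than half of the median shift is margin here (0.3 kcal/mol of 0.5 kcal/mol): the direction carries to a further step, the size much less so. With this step's own numbers the rule reads 17.0 kcal/mol less 0.5 kcal/mol, or 16.5 kcal/mol; the calculation in the SMD model of acetonitrile gives 16.3 kcal/mol, so that 0.2 kcal/mol lies between the two, inside the margin; had nothing been taken off, 0.7 kcal/mol would lie between the two.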